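The question is what changes in the step `Cl[C:4]([CH:10]=[C:5]=[O:7])=[O:6].COc1ccccc1[C:8](C)=[O:2]>>COc1ccccc1[C@@:8]1(C)[O:6][C:4](Cl)=[CH:10][C:5](=[O:7])[O:2]1`, and how high its barrier stands. O6-C8 and C5-O2 are the two bonds that have to be made, and no bond has to break outright. Three drawn double bonds give up one bond each: O6-C4, C10-C5 and C8-O2 each drop to a single bond. C4-C10, a single bond in the reactant, rises to a double bond.

Now the partners, atom by atom. The ketene `[O:7]=[C:5]=[CH:10][C:4](=[O:6])Cl` carries a chlorine atom and O6 on C4, the acid chloride carbon. C10 bears the one hydrogen of this partner and stands between C4 and C5. C5 is the central ketene carbon, doubly bonded to C10 and to O7. The ketone `COc1ccccc1[C:8](C)=[O:2]` brings C8, doubly bonded to O2, with a methyl group and a phenyl ring on it; the ring has a methoxy group on the carbon next to the one that bears C8. O6, C4, C10 and C5 make up a chain of four atoms, and C8 and O2 are the two atoms of the ketone carbonyl. O6 joins C8 and O2 joins C5, so the chain closes on the carbonyl and a ring results.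

The product `COc1ccccc1[C@:8]1(C)[O:2][C:5](=[O:7])[CH:10]=[C:4](Cl)[O:6]1` holds a six-membered ring of C8, O6, C4, C10, C5 and O2, with both ring oxygens bonded to C8. C8 is the only ring carbon with four single bonds, and its four different groups make it a stereocentre, drawn as one enantiomer. C5 bears O7 as its carbonyl oxygen and O2 as its ring oxygen, an ester carbon. C4 bears the chlorine on both sides of the arrow. No atom leaves: the product holds every atom of both reactants. The methyl group, the phenyl ring and the methoxy group stand outside the list of changing bonds.

Energies are electronic, at B3LYP-D3(BJ)/def2-SVP; the barrier is counted from the complex of the two partners; each number in a solvent rests on single points at the gas-phase geometries and is set against the gas phase; 0.5 kcal/mol or less counts as about the same. For this step the calculation gives a barrier of 8.0 kcal/mol in the gas phase. Acetonitrile lowers the barrier by 1.6 kcal/mol in the conductor-like model and lowers it by 2.1 kcal/mol in SMD. Toluene lowers the barrier by 0.9 kcal/mol in the conductor-like model and lowers it by 1.3 kcal/mol in SMD. Of the two solvents in the conductor-like model, acetonitrile gives the lower barrier, by 0.7 kcal/mol. Charges are IAO charges. The labelled atoms are, as drawn, the ketene carbons C5 and C10, the acid chloride carbon C4 with O6, the ketene oxygen O7, and the ketone carbon C8 with O2; at them O6-C8 and C5-O2 form, C4-C10 rises to a double bond, and O6-C4, C10-C5 and C8-O2 each drop to a single bond. Signs aside, the labelled atoms bear about as much charge at the transition state as at the reactant end of the path. In every 100 steps computed alike whose labelled atoms bear about as much charge, signs aside, at the transition state, acetonitrile in the conductor-like model lowers the barrier in 46, raises it in 18 and leaves it about the same in 36: this step belongs to the 46 with the lower barrier; in SMD acetonitrile lowers this step's barrier.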